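The forecaster thought at once of a cycloaddition in which a five-membered ring with one oxygen offers four carbons to an alkene. I go through its reasoning before I look at any number.

I start with what is drawn. The step is `Br[c:4]1[cH:2][cH:1]o[cH:3]1.C/[CH:8]=[CH:7]/[N+](=O)[O-]>>C[C@@H:8]1[C@H:3]2O[C@H:1]([CH:2]=[C:4]2Br)[C@H:7]1[N+](=O)[O-]`. I need names, and partner A is `Br[c:4]1[cH:2][cH:1]o[cH:3]1`, which bears C1, C2, C3 and C4, and partner B is `C/[CH:8]=[CH:7]/[N+](=O)[O-]`, which bears C7 and C8. The bromine sits on C4. The nitro group sits on C7. The methyl group sits on C8. C1-C7 forms and C3-C8 forms. C1 and C3 both flank the ring oxygen, so that oxygen ends up as a bridge in the product. The reacting atoms close a ring of six at the saddle point, and the approach is exo.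

Now the forecaster's argument. The forecaster reasoned that the nitro group polarises the alkene, but mistook C7 for its electrophilic end, which is in fact the far carbon, C8. It reasoned that the bromine pulls density from its neighbour, so C1 should be the richer of the two termini, but that ranking is probably mistaken, as π donation from the bromine favours C3. From its two premises the forecaster concluded that C1 would pair best with C7, so that C1-C7 should be the shorter of the two forming bonds at the saddle point. It thought that the methyl group on C8 would press against the bromine on C4 and would keep C3-C8 long. The forecaster argued that the five-membered ring gives up stabilisation on reacting, so the energy released should be small. From this it expected a saddle point that is developed rather than early, and its guess was central. For the barrier it expected a middling value for a cycloaddition of this kind.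

That is the whole forecast. I turn to the geometry.

I take the bond at the nitro-bearing carbon. The optimised saddle point has C1-C7 measuring 2.26 Å at the transition state. On this distance, the forecast of 2.12 Å for C1-C7 is 0.14 Å shorter than the calculated value and counts as a hit.

Next the bond at the methyl-bearing carbon. Here the structure shows C3-C8 measuring 1.99 Å. The forecast of 2.52 Å for C3-C8 is 0.53 Å longer than the calculated value.

I set the two side by side: C1-C7 at the transition state, 2.26 Å, is longer than C3-C8, 1.99 Å. The guess that C1-C7 would be the shorter forming bond does not hold.

How far along are the bonds? I need a convention for that: the bond orders are of Wiberg's kind, in the IAO basis and the charges are IAO charges, at B3LYP-D3(BJ)/def2-SVP. Then C1-C7 stands at 35% of its change in bond order at the transition state, and C3-C8 stands at 54% of its change in bond order. In the calculation, on average the two forming bonds stand at 44% of their change in bond order. As to where the saddle point lies on the way, the blind forecast that the transition state would be central holds: the saddle point is central.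

I check the motion at the top. The saddle point has a single imaginary frequency of 520i cm-1. Within that mode, C3-C8 makes up 66% of the stretching of the two forming bonds in the imaginary mode.

What about charge flow between the two molecules? Computed at the saddle point, partner A has given up 0.18 e of charge at the transition state.

Now the energies. One convention for all of them: the level is M06-2X/def2-TZVP//B3LYP-D3(BJ)/def2-SVP in the gas phase and the energies are given in electronic energy, unless something else is named; a barrier is counted from the separated molecules.

What does it cost to bend the two molecules into shape? The breakdown says that the 21.9 kcal/mol of electronic energy to distort partner A, the 16.8 kcal/mol of electronic energy to distort partner B and the electronic interaction energy of -23.4 kcal/mol between them add up to the barrier of 15.3 kcal/mol in electronic energy above the separated molecules at B3LYP-D3(BJ)/def2-SVP in the gas phase.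

Where does the reaction end? The product side gives a reaction energy in electronic energy between the separate, relaxed molecules of the two sides at M06-2X/def2-TZVP//B3LYP-D3(BJ)/def2-SVP in the gas phase that comes to -12.5 kcal/mol.

How high is the climb? The calculation finds a barrier of 19.0 kcal/mol in electronic energy above the separated molecules at M06-2X/def2-TZVP//B3LYP-D3(BJ)/def2-SVP in the gas phase. For this height, the blind forecast of 19.5 kcal/mol for the barrier in electronic energy above the separated molecules at M06-2X/def2-TZVP//B3LYP-D3(BJ)/def2-SVP in the gas phase lies 0.5 kcal/mol over the calculated value and counts as a hit.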